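Question: for the fragmentation `C[O:3][C:5](=O)[C:6](C)(C)[C:8]#N>>C[C:6](C)=[C:5]=O.C[O:3][C:8]#N`, how high is the barrier, how long are O3-C8 and C6-C8 at the saddle point, and what does the transition state look like?

The forecaster could see the drawn structures, the list of bonds that change, and the method and medium that would be used. It could see no length, no bond order and no energy from the calculation. The reactant `C[O:3][C:5](=O)[C:6](C)(C)[C:8]#N` carries a methyl ester group and a cyano group on the same quaternary carbon, C6, which also bears two methyl groups. The products are `C[C:6](C)=[C:5]=O` and `C[O:3][C:8]#N`. Setting the two sides next to each other, O3-C8 forms, C6-C8 breaks and C5-O3 breaks. The reacting atoms O3, C5, C6 and C8 form a ring of four atoms at the transition state.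

On the barrier, the forecaster reasoned that two sigma bonds would have to be given up for only partial compensation within a small ring. It expected the barrier to stand above the cost of making two high-energy products. The forecaster thought that the cyano carbon could accept a lone pair of the methoxy oxygen into an empty orbital, so that the cyano group should shift more readily than an alkyl group would. It also reasoned that the two methyl groups on C6 would stabilise the developing ketene double bond. The forecaster judged that these two aids would take something off the estimate.

On the geometry, the forecaster argued that a step costing so much energy should have a transition state like the products. It therefore expected C6-C8 to be greatly stretched beyond a normal single bond. The forecaster pictured O3-C8 as substantially formed, but expected it to stay above its final length because the cyano carbon would bridge C6 and O3 in the small ring. With C5-O3 thought to be largely broken as well, the forecaster concluded that the transition state would be late.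

Bond orders (Wiberg, IAO basis) and IAO charges are ours, at B3LYP-D3(BJ)/def2-SVP on the geometries of the RGD1 data set. The saddle point and the energies are that set's own: electronic energies at B3LYP-D3/TZVP in the gas phase, each side as the set optimised it, each molecule on its own. The set assigned the saddle point to this reaction with a trained classifier, and it reports no path followed from it at a DFT level.

The new bond comes up for inspection at the saddle point, where the optimised structure has an O3-C8 distance of 1.52 Å at the transition state. On this length, the forecast of 1.75 Å for O3-C8 came out 0.23 Å too long. The bond from the quaternary carbon to the cyano carbon is next, and the same structure shows a C6-C8 distance of 1.59 Å. The forecast of 2.10 Å for C6-C8 came out 0.51 Å too long. The third changing bond, that of the ester group, has a C5-O3 distance of 2.02 Å.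

How far has each bond come in terms of bond order? For the two breaking bonds, the bond order of C6-C8 at the transition state, 0.78, is larger than that of C5-O3, 0.29. Expressed as shares: O3-C8 stands at 59% of its change in bond order at the transition state, and C6-C8 stands at 23% of its change in bond order. For the ester bond, C5-O3 stands at 74% of its change in bond order. The calculation adds that at the transition state, C5-O3 is further along than C6-C8. Over the whole set, on average the three forming and breaking bonds stand at 52% of their change in bond order at the transition state. As to the look of the saddle point, the blind forecast that the transition state would be late does not hold: the transition state is central.

The energies remain. The two sides differ by a reaction energy that comes to 50.4 kcal/mol. The back reaction has a reverse barrier above the separate products that comes to 29.2 kcal/mol. In the forward direction the calculation finds a barrier above the reactant that comes to 79.6 kcal/mol. Against that figure, the blind forecast of 88.0 kcal/mol for the barrier came out 8.4 kcal/mol too high.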